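Notes to self on what "the barrier" means for this cycloaddition. Start with the drawings. The dipole is `COc1ccc([C:7]#[N+:4][CH2-:1])cc1`: C1 is a methylene carbon with the formal negative charge, N4 carries the formal positive charge, and C7 bears the methoxy-substituted phenyl ring. The alkyne is `FC(F)(F)[C:3]#[CH:2]`: C3 bears the trifluoromethyl group and C2 has only a hydrogen. In the step, C7-C2 forms and C1-C3 forms, giving `COc1ccc([C:7]2=[N:4][CH2:1][C:3](C(F)(F)F)=[CH:2]2)cc1`. The product ring has five members, with a carbon-nitrogen double bond and a carbon-carbon double bond in it.

Before any numbers, the blind forecast. The forecaster reasoned that the occupied orbital of the ylide lies high. It reasoned that the trifluoromethyl group pulls the empty orbital of the alkyne down, so the barrier should be low. The methoxy group was expected to push the occupied orbital of the dipole up further. For the reaction energy, the forecaster argued that two pi bonds are traded for two sigma bonds and that a charge-separated ylide is quenched to a neutral imine, so the value should be strongly negative. It thought that the product's non-aromatic ring and its saturated methylene carbon would limit the gain.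

Convention for what comes next: energies are given in electronic energy at ωB97M-V/def2-TZVP//B3LYP-D3(BJ)/def2-SVP in the gas phase, unless something else is named, and a barrier is counted from the separated molecules. For the saddle point the calculation gives a 1.4 kcal/mol barrier in electronic energy above the separated molecules at ωB97M-V/def2-TZVP//B3LYP-D3(BJ)/def2-SVP in the gas phase. On the barrier height: the blind forecast of 6.0 kcal/mol for the barrier in electronic energy above the separated molecules at ωB97M-V/def2-TZVP//B3LYP-D3(BJ)/def2-SVP in the gas phase came out 4.6 kcal/mol too high. The step as a whole has a reaction energy of -103.1 kcal/mol in electronic energy between the separate, relaxed molecules of the two sides at ωB97M-V/def2-TZVP//B3LYP-D3(BJ)/def2-SVP in the gas phase. The blind forecast of -70.0 kcal/mol for the reaction energy in electronic energy between the separate, relaxed molecules of the two sides at ωB97M-V/def2-TZVP//B3LYP-D3(BJ)/def2-SVP in the gas phase came out 33.1 kcal/mol too high.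

Now the kind of energy. Zero-point energy is the vibrational energy that a molecule keeps even in its lowest vibrational state. With that term included I get a 2.1 kcal/mol barrier in electronic energy with zero-point energy above the separated molecules at ωB97M-V/def2-TZVP//B3LYP-D3(BJ)/def2-SVP in the gas phase. Next in line is a 2.0 kcal/mol barrier in enthalpy above the separated molecules at ωB97M-V/def2-TZVP//B3LYP-D3(BJ)/def2-SVP in the gas phase. The free-energy step is the one to remember: going from electronic energy to free energy (harmonic, 1 atm) at B3LYP-D3(BJ)/def2-SVP in the gas phase raises the barrier, counted from the separated molecules, by 11.6 kcal/mol. The resulting number is a 13.0 kcal/mol barrier in free energy (harmonic, 1 atm) above the separated molecules at ωB97M-V/def2-TZVP//B3LYP-D3(BJ)/def2-SVP in the gas phase. Treating the low modes differently leaves a 14.7 kcal/mol barrier in free energy (low modes after Grimme, 1 atm) above the separated molecules at ωB97M-V/def2-TZVP//B3LYP-D3(BJ)/def2-SVP in the gas phase. Changing the standard state as well leaves a 12.8 kcal/mol barrier in free energy (low modes after Grimme, 1 M) above the separated molecules at ωB97M-V/def2-TZVP//B3LYP-D3(BJ)/def2-SVP in the gas phase.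

Last, the starting point of the count. The two partners form a complex on the way to the saddle point, and from that zero the same saddle point shows a 5.6 kcal/mol barrier in electronic energy above the complex of the two partners at ωB97M-V/def2-TZVP//B3LYP-D3(BJ)/def2-SVP in the gas phase. The corresponding free-energy entry from the complex is a 7.3 kcal/mol barrier in free energy (low modes after Grimme, 1 M) above the complex of the two partners at ωB97M-V/def2-TZVP//B3LYP-D3(BJ)/def2-SVP in the gas phase.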